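I start with the bonds to change in `CCC[C:1]1=[CH:3][CH2:7][S:2](=O)(=O)[CH2:5][CH:6]=[C:10]1C>>CCC/[C:1]([CH:3]=[CH2:7])=[C:10](\C)[CH:6]=[CH2:5].O=[S:2]=O`: C7-S2 and C5-S2. Both break.

As drawn, from left to right, this step is a cheletropic loss of sulfur dioxide from a 2,7-dihydrothiepine 1,1-dioxide to a hexa-1,3,5-triene whose middle double bond is cis along the chain. In the triene that forms, the chain runs cis through the middle double bond, so the two other groups on that bond, one of them a methyl group, stand cis to each other; whether the bond is labelled E or Z depends only on the priority ranks of its groups.

I read the drawing again. S2 carries two oxygens and is bonded to C7 and C5. The ring has seven atoms. It carries a propyl chain on C1 and a methyl group on C10. On the right, S2 leaves with its two oxygens as `O=S=O`, and the carbon skeleton stays behind as `[CH2:5]=[CH:6]/[C:10](C)=[C:1](\[CH:3]=[CH2:7])CCC`. In that chain, C7-C3 rises to a double bond. C3-C1 drops to a single bond, C1-C10 rises to a double bond, C10-C6 drops to a single bond, and C6-C5 rises to a double bond.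

Now my questions. How high is the saddle point of this step? What becomes of that height when I change the kind of energy? From where do I count it? Where does the step end up?

I fix my terms before I take any number. Energies are given in electronic energy at ωB97M-V/def2-TZVP//B3LYP-D3(BJ)/def2-SVP in the gas phase, unless something else is named, and a barrier is counted from the reactant at its lowest located minimum.

I begin with the bare electronic energy. The calculation finds a barrier in electronic energy above the reactant at its lowest located minimum at ωB97M-V/def2-TZVP//B3LYP-D3(BJ)/def2-SVP in the gas phase that comes to 40.8 kcal/mol.

I move on to zero-point energy. That leaves a barrier in electronic energy with zero-point energy above the reactant at its lowest located minimum at ωB97M-V/def2-TZVP//B3LYP-D3(BJ)/def2-SVP in the gas phase that comes to 37.8 kcal/mol.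

Enthalpy is my next stop. Here I write down a barrier in enthalpy above the reactant at its lowest located minimum at ωB97M-V/def2-TZVP//B3LYP-D3(BJ)/def2-SVP in the gas phase that comes to 38.5 kcal/mol. The enthalpy of activation is the heat content of the saddle point minus the heat content of the reactant.

Now free energy, with harmonic modes. I note a barrier in free energy (harmonic, 1 atm) above the reactant at its lowest located minimum at ωB97M-V/def2-TZVP//B3LYP-D3(BJ)/def2-SVP in the gas phase that comes to 35.9 kcal/mol. I switch the standard state and have a barrier in free energy (harmonic, 1 M) above the reactant at its lowest located minimum at ωB97M-V/def2-TZVP//B3LYP-D3(BJ)/def2-SVP in the gas phase that comes to 35.9 kcal/mol.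

Then I treat the low modes differently. The result is a barrier in free energy (low modes after Grimme, 1 atm) above the reactant at its lowest located minimum at ωB97M-V/def2-TZVP//B3LYP-D3(BJ)/def2-SVP in the gas phase that comes to 36.4 kcal/mol. At the other standard state I have a barrier in free energy (low modes after Grimme, 1 M) above the reactant at its lowest located minimum at ωB97M-V/def2-TZVP//B3LYP-D3(BJ)/def2-SVP in the gas phase that comes to 36.4 kcal/mol.

Next, the starting point of the count. The path has a minimum of its own at its reactant end. I go back to electronic energy and count from there. The computed value is a barrier in electronic energy above the minimum at the reactant end of the path at ωB97M-V/def2-TZVP//B3LYP-D3(BJ)/def2-SVP in the gas phase that comes to 39.3 kcal/mol.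

Last, I ask where the step leads. The step has a 25.0 kcal/mol reaction energy in electronic energy between the minima at the two ends of the path at ωB97M-V/def2-TZVP//B3LYP-D3(BJ)/def2-SVP in the gas phase. It also shows a 15.3 kcal/mol reaction energy in electronic energy between the minima at the two ends of the path at B3LYP-D3(BJ)/def2-SVP in the gas phase.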